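`F[C:3]1=[CH:2][CH2:13][CH2:1][CH:11]=[CH:9]1.O=C1OC(=O)[CH:7]=[CH:12]1`

Fluorine on C3, two adjacent ring methylene carbons at C13 and C1, and a carbonyl group next to each of the alkene carbons C7 and C12 are what the structures show at and around the reacting atoms: `F[C:3]1=[CH:2][CH2:13][CH2:1][CH:11]=[CH:9]1.O=C1OC(=O)[CH:7]=[CH:12]1>>F[c:3]1[cH:2][cH:13][cH:1][cH:11][cH:9]1.O=C1OC(=O)[CH2:7][CH2:12]1`. The step drawn here, read from left to right, is a transfer of two hydrogens from a dihydroarene to an alkene, drawn as one step. The dihydroarene `F[C:3]1=[CH:2][CH2:13][CH2:1][CH:11]=[CH:9]1` is a fluorinated cyclohexadiene. Its six-membered carbon ring holds one double bond between C3 and C2 and another between C11 and C9, and a single bond joins C3 to C9, so the diene runs through C2, C3, C9 and C11. Fluorine stands on the inner diene carbon C3, which bears no hydrogen, while C2, C9 and C11 bear one hydrogen each. C13 is bonded to C2, C1 is bonded to C11, and a single bond joins C13 to C1. Each of these two methylene carbons bears two hydrogens, H13 being one of those on C13 and H1 one of those on C1. The alkene `O=C1[CH:12]=[CH:7]C(=O)O1` is maleic anhydride, a five-membered ring of one oxygen, two carbonyl carbons, C7 and C12. Its double bond lies between C7 and C12, and each of these carbons bears one hydrogen and is bonded to a carbonyl carbon. Two bonds break, H13-C13 and C1-H1, and two form, H13-C12 and H1-C7. C12-C7 drops to a single bond, while C13-C1, C13-C2 and C1-C11 gain double-bond character. New in the products are the benzene ring of `F[c:3]1[cH:2][cH:13][cH:1][cH:11][cH:9]1`, with fluorine still on C3, and the two methylene carbons of succinic anhydride, `O=C1[CH2:12][CH2:7]C(=O)O1`, where C7 now bears the former H1 and C12 bears the former H13. On geometries from B3LYP-D3(BJ)/def2-SVP throughout: electronic energies in the gas phase, with barriers from the separated molecules. The barrier of this step: 25.6 kcal/mol at B3LYP/def2-SVP; 16.9 kcal/mol at B3LYP-D3(BJ)/def2-SVP; the move, -8.7 kcal/mol. For that change the class's median is -8.2 kcal/mol over 32 steps computed alike; eight of ten lie between -10.6 kcal/mol and -5.3 kcal/mol; this step lies inside that span. In eight of ten or more of these steps the class's median, added to the barrier at B3LYP/def2-SVP, gave the barrier at B3LYP-D3(BJ)/def2-SVP to within 2.9 kcal/mol: on a next step of the class computed alike allow for that much. This step's own sum, 17.4 kcal/mol, misses its barrier at B3LYP-D3(BJ)/def2-SVP by 0.5 kcal/mol: within the allowance; with nothing added the two barriers lie 8.7 kcal/mol apart; this step is one of the 32 steps counted. B3LYP-D3(BJ)/def2-SVP puts this step's barrier too low: on the same geometries ωB97M-V/def2-TZVP gives 28.8 kcal/mol.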